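`[H]/N=[CH:9]/C/[CH:8]=[CH:2]\[NH2:5]`

Six atoms make up the ring in which the bonds of this reaction change: C9, C8, C2, N5, H5 and H9. In the reactant `[H]/N=[CH:9]/C/[CH:8]=[CH:2]\[NH2:5]` they lie along an open chain. C9 is an imine carbon that carries H9, a methylene group links it to the alkene carbon C8, C8 is doubly bonded to C2, and C2 bears the amino nitrogen N5 with H5. The products are `[H]/N=[C:9]1/C[CH:8]1/[CH:2]=[N:5]/[H]` and `[H][H]`. Reading one side against the other, two bonds form and two break. C9-C8 closes, and with the methylene carbon it makes a three-membered carbocycle in the product. H5-H9 is the new bond of the hydrogen molecule. C9-H9 breaks, and so does N5-H5. Within the chain, C2-C8 drops to a single bond and N5-C2 rises to a double bond, so the enamine end of the reactant becomes a second imine.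

The drawn structures leave several matters open. Does the carbon-carbon bond close while the two hydrogens are leaving, or do these events come one after the other? Do the two hydrogens leave their heavy atoms at one pace? Where on the path does the transition state lie, and how high is it?

Two conventions are needed to follow the path: the bond orders are of Wiberg's kind, in the IAO basis. For the energies, the level is B3LYP-D3(BJ)/def2-SVP in the gas phase and the energies are given in electronic energy, unless something else is named; a barrier is counted from the minimum at the reactant end of the path.

The four bonds that form or break can be inspected at a point near the reactant end of the stretch, where the quantities of interest are the separation of C9 from C8 and the state of the two bonds to hydrogen. In the calculation, 23% into the stretch of the path in which the bonds change, the electronic energy at B3LYP-D3(BJ)/def2-SVP in the gas phase stands at 38.0 kcal/mol above the minimum at the reactant end of the path; H5-H9 is 1.61 Å long (bond order 0.02), C9-C8 is 1.83 Å long (0.30), C9-H9 is 1.12 Å long (0.89), N5-H5 is 1.03 Å long (0.88).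

The next place to look is the top of the profile, with the same four bonds in view and with particular attention to the distance between the two hydrogens. Here 59% into that stretch the energy stands at 79.5 kcal/mol; H5-H9 is 0.94 Å long (bond order 0.50), C9-C8 is 1.70 Å long (0.65), C9-H9 is 1.56 Å long (0.34), N5-H5 is 1.44 Å long (0.35). This point is the saddle point itself: the transition state comes at 59% of the stretch of the path in which the bonds change. On the question of its character, judged by how far the bond changes have come, the transition state is late.

What of the two bonds to hydrogen that are given up? The computed bond orders indicate that along the path C9-H9 and N5-H5 change together. What of the two bonds that are made? For these, along the path H5-H9 lags behind C9-C8. Whether any of this divides the path into separate parts is settled as well: the path runs in one stage.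

There remains the height of the profile. The path's own top corresponds to a 79.5 kcal/mol barrier in electronic energy above the minimum at the reactant end of the path at B3LYP-D3(BJ)/def2-SVP in the gas phase. Single-point energies on the same geometries yield an 88.0 kcal/mol barrier in electronic energy above the minimum at the reactant end of the path at ωB97M-V/def2-TZVP//B3LYP-D3(BJ)/def2-SVP in the gas phase.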